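Take the structures and read off what sits on the reacting atoms: `[BH3-:3][NH3+:6].COc1ccccc1[C:4](C)=[O:5]>>[BH2:3][NH2:6].COc1ccccc1[C@@H:4](C)[OH:5]`. As drawn, from left to right, this step is a transfer of two hydrogens from an amine borane to a carbonyl group.

Start on the left with the amine borane, `[BH3-:3][NH3+:6]`. What do you see at boron? B3 carries three hydrogens, one of them named H3, and it is joined to N6. N6 also carries three hydrogens, one of them named H6. The pair is drawn with formal charges: minus on B3, plus on N6.

Now the partner, `COc1ccccc1[C:4](C)=[O:5]`. Which groups sit on C4? You find a methyl group, a benzene ring, and O5, held by a double bond. O5 bears nothing else. On the ring carbon next to the one that holds C4 stands a methoxy group. The methoxy group, the methyl group and the ring appear unchanged on the right of the arrow.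

Which bonds have to change? Follow the labels across the arrow. H3 leaves boron: B3-H3 breaks and H3-C4 forms. H6 leaves nitrogen: H6-N6 breaks and H6-O5 forms. Two bonds break and two form, all four of them to hydrogen, and C4-O5 drops to a single bond.

What stands on the right? In `COc1ccccc1[C@@H:4](C)[OH:5]`, C4 bears the former H3 as its new group, which gives it four different groups in the configuration drawn, and O5 is now a hydroxyl group. The other product, `[BH2:3][NH2:6]`, keeps two hydrogens on each of B3 and N6 and is drawn with no formal charges.

On geometries from B3LYP-D3(BJ)/def2-SVP throughout: electronic energies in the gas phase, with barriers from the complex of the two partners. The two molecules first bind to a complex that lies 12.5 kcal/mol below them at B3LYP-D3(BJ)/def2-SVP; from the separated molecules the saddle point stands at 1.5 kcal/mol: the barriers here count from the complex, where the climb starts. Keep basis-set superposition in mind: with a double-zeta basis, partners that sit close use each other's basis functions, so the complex and the saddle point both come out a few kcal/mol too low relative to the separated molecules. +3.3 kcal/mol: by so much this step's barrier moves from B3LYP-D3(BJ)/def2-SVP, 14.0 kcal/mol, to ωB97M-V/def2-TZVP, 17.3 kcal/mol. The 155 steps of its class computed alike show +3.4 kcal/mol in the median for that change, eight of ten between +2.4 kcal/mol and +4.3 kcal/mol: this step lies inside that span. A next step of this class computed alike: its barrier at B3LYP-D3(BJ)/def2-SVP plus the class's median, give or take 1.0 kcal/mol, is what to expect at ωB97M-V/def2-TZVP: it held in eight of ten or more of these steps. For this step too the sum came within the allowance: 17.4 kcal/mol, 0.1 kcal/mol from its barrier at ωB97M-V/def2-TZVP; taken as it is, the barrier at B3LYP-D3(BJ)/def2-SVP misses that at ωB97M-V/def2-TZVP by 3.3 kcal/mol; this step is itself among the 155 steps counted.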